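The bonds to be made and broken in `C[C:8]1=[CH:5][CH:2]=[C:6](C(=O)C(F)(F)F)[CH2:3][S:7](=O)(=O)[CH2:10]1>>C[C:8](/[CH:5]=[CH:2]\[C:6](C(=O)C(F)(F)F)=[CH2:3])=[CH2:10].O=[S:7]=O` are these: C3-S7 and C10-S7 break, and no bond forms between atoms that are apart in the reactant. The step drawn here, read from left to right, is a cheletropic loss of sulfur dioxide from a 2,7-dihydrothiepine 1,1-dioxide to a hexa-1,3,5-triene whose middle double bond is cis along the chain. The left side is one neutral molecule, `C[C:8]1=[CH:5][CH:2]=[C:6](C(=O)C(F)(F)F)[CH2:3][S:7](=O)(=O)[CH2:10]1`, a seven-membered ring of six carbon atoms and one sulfur atom. S7 carries two oxygen atoms and stands between the methylene carbons C3 and C10. The right side holds two molecules. One is sulfur dioxide, `O=[S:7]=O`, in which S7 keeps its two oxygen atoms and has no bond to carbon. The other is `[CH2:10]=[C:8](C)/[CH:5]=[CH:2]\[C:6](=[CH2:3])C(=O)C(F)(F)F`, an open chain of six carbon atoms in the sequence C3, C6, C2, C5, C8, C10, with C3 and C10 as its methylene ends. In the drawing, C3-C6 rises to a double bond, C2-C5 rises to a double bond, and C8-C10 rises to a double bond. C6-C2 drops to a single bond, and C5-C8 drops to a single bond. The carbon next to C3, which is C6, bears a trifluoroacetyl group. The carbon next to C10, which is C8, bears a methyl group. C3 and C10 therefore differ as drawn, although each is a methylene carbon bonded to S7. The level is B3LYP-D3(BJ)/def2-SVP in the gas phase, for geometries and harmonic frequencies too; a reaction energy here is the product side's energy less the reactant side's, taken between the separate, relaxed molecules of the two sides; the class is one in which one molecule becomes two; each species counts as an ideal gas at 1 atm, 298.15 K. For this step the calculation gives a reaction energy of 22.1 kcal/mol in electronic energy and of 3.8 kcal/mol in free energy: its correction is -18.3 kcal/mol. By itself the entropy term is -15.4 kcal/mol: each of the two products has translation and rotation of its own, where the one reactant had a single share; the remaining -2.9 kcal/mol of the correction comes from zero-point energy and thermal enthalpy. Over all 8,144 computed steps in which one molecule becomes two, whatever their class, none larger than 24 non-hydrogen atoms, the middle one of the corrections is -15.1 kcal/mol; four in five stay between -17.1 kcal/mol and -13.3 kcal/mol; a step of an unknown class can go by this: take 15.1 kcal/mol off its electronic reaction energy, give or take 2.0 kcal/mol. The margin is too narrow for some kinds of splitting, though, which take off about 18 kcal/mol. In this class by itself 137 steps are counted: a median correction of -18.0 kcal/mol, with four in five from -18.7 kcal/mol to -17.6 kcal/mol; the step told here stands inside that range. Knowing the class sharpens the estimate: take 18.0 kcal/mol off the electronic reaction energy of a further step to reach the one in free energy, margin 0.7 kcal/mol, that range's farthest reach from its median; neither margin says how accurate a reaction energy is at this level: each measures the spread of the correction. Worked on this step, the rule by the count of molecules gives 7.0 kcal/mol; computed: 3.8 kcal/mol; 3.2 kcal/mol apart, outside the count's margin of 2.0 kcal/mol. With the class's median instead, 22.1 kcal/mol less 18.0 kcal/mol makes 4.1 kcal/mol, 0.3 kcal/mol away from the computed 3.8 kcal/mol, inside the class's margin of 0.7 kcal/mol; of the two the class's rule lands nearer.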